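In `CO[c:6]1o[cH:5][cH:8][cH:3]1.c1ccc([N:4]=[O:1])cc1>>CO[C@@:6]12O[C@@H:5]([CH:8]=[CH:3]1)[O:1][N:4]2c1ccccc1` the bonds to be made are C6-N4 and C5-O1. In `CO[c:6]1[cH:3][cH:8][cH:5]o1`, C6 carries the methoxy group, and the ring oxygen links C6 to C5. In `[O:1]=[N:4]c1ccccc1`, N4 carries the phenyl group and a double bond to O1. In the drawn product, C6 bears the new bond to N4, C5 bears the new bond to O1, and the ring oxygen stays bonded to both of them. Four further changes can be read from the same drawing: N4-O1 drops to a single bond, C6-C3 and C8-C5 drop to single bonds, and C3-C8 rises to a double bond. As drawn, from left to right, this step is a hetero-Diels-Alder reaction of a diene with a heterodienophile.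

The saddle point and the minima on both sides were optimised at B3LYP-D3(BJ)/def2-SVP, and every other level in this discussion is a single point on those geometries. At that saddle point the reacting atoms form a ring of six atoms, in the exo arrangement. How far does the barrier of this one saddle point differ from level to level, and in which direction does each shift go? What does each level give for the energy of the whole step?

Unless something else is named, barriers are counted from the separated molecules and given in electronic energy, in the gas phase, at B3LYP-D3(BJ)/def2-SVP. The level that keeps the basis set of the geometry's own level comes up for discussion at the outset. From B3LYP-D3(BJ)/def2-SVP to ωB97X-D/def2-SVP//B3LYP-D3(BJ)/def2-SVP the barrier, counted from the separated molecules, rises by 4.8 kcal/mol; both barriers are in electronic energy in the gas phase. The remaining single point has a different basis set as well. From B3LYP-D3(BJ)/def2-SVP to ωB97X-D/6-311+G(d,p)//B3LYP-D3(BJ)/def2-SVP the barrier, counted from the separated molecules, rises by 6.5 kcal/mol; both barriers are in electronic energy in the gas phase.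

How high are the barriers themselves? The calculation gives an 11.5 kcal/mol barrier at B3LYP-D3(BJ)/def2-SVP in the gas phase, in electronic energy, above the separated molecules. Next comes a 16.3 kcal/mol barrier at ωB97X-D/def2-SVP//B3LYP-D3(BJ)/def2-SVP in the gas phase, in electronic energy, above the separated molecules. The remaining single point yields an 18.0 kcal/mol barrier at ωB97X-D/6-311+G(d,p)//B3LYP-D3(BJ)/def2-SVP in the gas phase, in electronic energy, above the separated molecules.

Now the product side, `CO[C@@]12C=C[C@@H](ON1c1ccccc1)O2`, in the same order of levels. The optimised minima yield a -8.5 kcal/mol reaction energy at B3LYP-D3(BJ)/def2-SVP in the gas phase, in electronic energy, between the separate, relaxed molecules of the two sides. Next stands a -12.3 kcal/mol reaction energy at ωB97X-D/def2-SVP//B3LYP-D3(BJ)/def2-SVP in the gas phase, in electronic energy, between the separate, relaxed molecules of the two sides. The remaining single point yields a -8.6 kcal/mol reaction energy at ωB97X-D/6-311+G(d,p)//B3LYP-D3(BJ)/def2-SVP in the gas phase, in electronic energy, between the separate, relaxed molecules of the two sides.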